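`C1CC12[CH:7]=[CH:6][CH:4]=[CH:2]2.C[C:5](C1CC1)=[S:8]>>C[C@@:5]1(C2CC2)[C@H:7]2C3(CC3)[C@H:2]([CH:4]=[CH:6]2)[S:8]1`

`C1CC12[CH:7]=[CH:6][CH:4]=[CH:2]2.C[C:5](c1ccccc1)=[S:8]>>C[C@@:5]1(c2ccccc2)[C@H:7]2C3(CC3)[C@H:2]([CH:4]=[CH:6]2)[S:8]1`

Each of the two reactions drawn here, read from left to right, is a hetero-Diels-Alder reaction of a diene with a thiocarbonyl compound.

The cyclopropyl member and the phenyl member share one diene, `[CH:6]1=[CH:7]C2([CH:2]=[CH:4]1)CC2`: a five-membered carbon ring made of the four alkene carbons C7, C6, C4 and C2 and one spiro carbon, which also belongs to a cyclopropane ring. C7 and C2, the two ends of the diene, are both bonded to that spiro carbon. The partner in each reaction is a thiocarbonyl compound in which carbon C5 is double-bonded to sulfur S8 and carries a methyl group: `C[C:5](=[S:8])C1CC1` in the cyclopropyl member and `C[C:5](=[S:8])c1ccccc1` in the phenyl member. Two bonds form in both reactions: C7-C5 forms between a diene end and the thiocarbonyl carbon, and C2-S8 forms between the other diene end and sulfur. No bonded pair of atoms comes apart. C5-S8 drops to a single bond, C7-C6 drops to a single bond, C4-C2 drops to a single bond, and C6-C4 rises to a double bond. The one group that is changed is the other substituent on C5, cyclopropyl in one member and phenyl in the other; it sits directly on an atom that gains a bond. The products are `C[C@:5]1(C2CC2)[S:8][C@H:2]2[CH:4]=[CH:6][C@@H:7]1C21CC1` for the cyclopropyl member and `C[C@:5]1(c2ccccc2)[S:8][C@H:2]2[CH:4]=[CH:6][C@@H:7]1C21CC1` for the phenyl member. Each is a bicycle in which a six-membered ring of S8, C5, C7, C6, C4 and C2 is bridged between C7 and C2 by the spiro carbon, which keeps its cyclopropane ring.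

The kind of energy and the medium stay the same throughout: electronic energy, in the gas phase; no lower barrier is named where the two lie within 1.0 kcal/mol; the two barriers have the same kind of zero: the separated molecules; the geometries come from B3LYP-D3(BJ)/def2-SVP for both levels.

The cyclopropyl member's barrier stands at 8.2 kcal/mol and the phenyl member's at 5.7 kcal/mol at B3LYP-D3(BJ)/def2-SVP: the phenyl member has the lower barrier, by 2.5 kcal/mol.

At ωB97M-V/def2-TZVP one finds a barrier of 13.7 kcal/mol for the cyclopropyl member and of 10.4 kcal/mol for the phenyl member: the phenyl member has the lower barrier, by 3.3 kcal/mol.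

With the change of level the cyclopropyl member's barrier moves by +5.5 kcal/mol and the phenyl member's by +4.7 kcal/mol: the gap (the phenyl member's barrier less the cyclopropyl member's) goes from -2.5 kcal/mol to -3.3 kcal/mol and so moves by 0.8 kcal/mol.

Across 80 counted pairs of 107 reactions in this class, the same change of level moves a barrier by 6.3 kcal/mol in the median and a pair's gap by 0.4 kcal/mol, sizes without sign; eight of ten gaps move by 0.8 kcal/mol or less; taken over the 57 pairs whose gap is called at B3LYP-D3(BJ)/def2-SVP: the same order at ωB97M-V/def2-TZVP in 50, the other order in none, too close to call in 7; this pair is one of those counted.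

For a further pair of this class, the gap at ωB97M-V/def2-TZVP is estimated as the gap at B3LYP-D3(BJ)/def2-SVP, plus or minus 0.8 kcal/mol in eight cases of ten; a single barrier is another matter: its median move, 6.3 kcal/mol, is at least twice the gap's, 0.4 kcal/mol; the 0.8 kcal/mol comes from the spread of the gaps' moves and says nothing of the error of either level.

Worked on this pair: a move of 0.8 kcal/mol, within the allowance of 0.8 kcal/mol; the phenyl member has the lower barrier at B3LYP-D3(BJ)/def2-SVP and at ωB97M-V/def2-TZVP alike: the order holds.

How often such an estimate holds was counted on some computed cases of the class; for further cases it may hold less often.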